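Here is the step as drawn: `c1cc(ccc1S(=O)(=O)N(C)[CH:4]C(C)C)-c1nnn(-c2ccccc2)n1.C([CH:1]=[CH2:9])#N>>c1c(S(=O)(=O)N(C)[C@@H:4](C(C)C)[CH2:9][CH:1]C#N)ccc(c1)-c1nnn(n1)-c1ccccc1`. I read the substrate around C4. C4 carries one hydrogen, an isopropyl group and a nitrogen. That nitrogen bears a methyl group and a sulfonyl group, and the sulfonyl group sits on a benzene ring. So the sulfur stands two bonds away from C4. Now the acrylonitrile. C9 is its methylene end, with two hydrogens. C1 is the inner alkene carbon, with one hydrogen and the cyano group.

In kind, the step is an addition of a carbon radical to an alkene that bears an acceptor group.

I list the bond changes. C4-C9 forms. C9-C1 becomes a single bond. In the product, C9 is a methylene group between C4 and C1, and C1 keeps the cyano group and its one hydrogen. Now I ask what the drawing leaves open. How long is the new bond at the transition state? How far has C9-C1 stretched there? What is the barrier? Where does the step finish?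

I take the geometry now. I find C4-C9 measuring 2.25 Å at the saddle point, with a C9-C1 distance of 1.36 Å at the saddle. I set the drawn alkene beside that: C9-C1 measuring 1.33 Å at the reactant end of the path. I set the drawn product beside both: C9-C1 measuring 1.49 Å at the path's product end, with C4-C9 at 1.55 Å at the end of the path.

The energy comes next. For the numbers that remain, gas-phase electronic energy is meant, counted from the partners' complex. The neural network potential OrbMol v2 produced both geometries and energies. How high is the climb? I get a barrier of 8.9 kcal/mol. Where does the step finish? The step comes out with a -17.9 kcal/mol reaction energy, between the path's two minima. The barrier is counted from a single conformer and arrangement of the partners, and a lower one is not ruled out. The potential aims to copy ωB97M-V in def2-TZVPD.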